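`c1ccc([N+:7](=[CH2:5])[O-:6])cc1.O=[N+]([O-])[CH:3]=[CH2:8]`

Notes on the nitrone series, starting from the drawings. The nitrone `[CH2:5]=[N+:7]([O-:6])c1ccccc1` is identical in all five members: C5 is a methylene end double-bonded to N7, N7 carries the phenyl ring and O6, and the formal charges sit as plus on N7 and minus on O6. The alkene partner has one group on C3, directly on a reacting atom, while C8 is a bare methylene end one bond away from that group. The nitro member as drawn is `c1ccc([N+:7](=[CH2:5])[O-:6])cc1.O=[N+]([O-])[CH:3]=[CH2:8]>>O=[N+]([O-])[C@H:3]1[CH2:5][N:7](c2ccccc2)[O:6][CH2:8]1`. C5-C3 forms and O6-C8 forms, in every member. C5-N7 and C3-C8 each drop to a single bond. The reacting atoms make a ring of five atoms at the transition state, and the product `O=[N+]([O-])[C@@H:3]1[CH2:8][O:6][N:7](c2ccccc2)[CH2:5]1` keeps that ring, running C3, C5, N7, O6, C8.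

What varies is only the group on C3. The five alkenes are the nitro member `[CH2:8]=[CH:3][N+](=O)[O-]`, the formyl member `[CH2:8]=[CH:3]C=O`, the trifluoromethyl member `[CH2:8]=[CH:3]C(F)(F)F`, the methyl member `[CH2:8]=[CH:3]C` and the methoxy member `[CH2:8]=[CH:3]OC`. Sorting them by the atom bound to C3 gives three groups: nitrogen in the nitro member, oxygen in the methoxy member, and carbon in the other three. Among those three, the carbon bears a doubly bonded oxygen in formyl, three fluorines in trifluoromethyl and three hydrogens in methyl. The nitro and formyl groups each put a multiple bond right next to the C3-C8 double bond.

From the structures alone, one would expect the phenyl group on N7 to raise the occupied orbital of the dipole. The forecaster reasoned that the pairing would work best with an electron-poor alkene that had its empty orbital concentrated at C8. It reasoned that the nucleophilic O6 would attack exactly that carbon. Acceptors on C3 should therefore lower the barrier, and donors on C3 should raise it. The forecaster judged that the nitro group would be the strongest acceptor and would give the lowest barrier. It expected that the formyl group would come second as a somewhat weaker conjugating acceptor. The trifluoromethyl group was thought to withdraw only inductively, and it was expected to sit behind the carbonyl but ahead of any donor. The forecaster judged that the methyl group would be a weak donor with a barrier above those three. It expected that the methoxy group would give the highest barrier because a strong donor would be mismatched with this bonding sense.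

Convention for all the energies in these notes: unless the sentence names something else, read every energy as electronic energy at ωB97M-V/def2-TZVP on geometries from B3LYP-D3(BJ)/def2-SVP in the gas phase and every barrier as measured from the separated molecules.

The blind forecast that the barriers would rise in the order the nitro member, the formyl member, the trifluoromethyl member, the methyl member and the methoxy member holds: in rising order of the barrier in electronic energy above the separated molecules at ωB97M-V/def2-TZVP//B3LYP-D3(BJ)/def2-SVP in the gas phase: the nitro member, 2.7 kcal/mol; the formyl member, 4.6 kcal/mol; the trifluoromethyl member, 5.8 kcal/mol; the methyl member, 11.3 kcal/mol; the methoxy member, 16.1 kcal/mol. The series covers a range of 13.4 kcal/mol between the lowest and the highest value of the barrier in electronic energy above the separated molecules at ωB97M-V/def2-TZVP//B3LYP-D3(BJ)/def2-SVP in the gas phase in the series. Beside it stands a range of 13.0 kcal/mol between the lowest and the highest value of the barrier in electronic energy above the separated molecules at B3LYP-D3(BJ)/def2-SVP in the gas phase in the series.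

Now the reaction energies. In rising order of the reaction energy in electronic energy between the separate, relaxed molecules of the two sides at ωB97M-V/def2-TZVP//B3LYP-D3(BJ)/def2-SVP in the gas phase: the trifluoromethyl member, -40.7 kcal/mol; the nitro member, -39.4 kcal/mol; the methyl member, -38.1 kcal/mol; the formyl member, -35.9 kcal/mol; the methoxy member, -34.1 kcal/mol. Does the reaction energy go along with the barrier here?

Among the five members, in seven of the ten pairs that differ in both, the lower barrier in electronic energy above the separated molecules at ωB97M-V/def2-TZVP//B3LYP-D3(BJ)/def2-SVP in the gas phase goes with the lower reaction energy between the separate, relaxed molecules of the two sides, in the other three with the higher: the two do not go one way together.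

Now the geometry at the transition state, one forming bond at a time. On the carbon side, in rising order of the length of C5-C3 at the transition state: the methoxy member, 2.09 Å; the methyl member, 2.18 Å; the trifluoromethyl member, 2.23 Å, and the formyl member, 2.26 Å, and the nitro member, 2.26 Å, about the same. On the oxygen side, in rising order of the length of O6-C8 at the transition state: the nitro member, 1.99 Å, and the formyl member, 2.02 Å, about the same; the trifluoromethyl member, 2.10 Å; the methoxy member, 2.16 Å; the methyl member, 2.20 Å. Does the O6-C8 distance at the transition state go along with the barrier?

Among the five members, in eight of the nine pairs that differ in both, the lower barrier in electronic energy above the separated molecules at ωB97M-V/def2-TZVP//B3LYP-D3(BJ)/def2-SVP in the gas phase goes with the shorter O6-C8 distance at the transition state, in the other one with the longer; in one further pair the barrier differs though that distance does not.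

For the charges, the charges are IAO charges and the bond orders are of Wiberg's kind, in the IAO basis, at B3LYP-D3(BJ)/def2-SVP. The atom that carries the group comes next: in rising order of the charge on C3 at the transition state: the trifluoromethyl member, -0.24 e, and the formyl member, -0.23 e, about the same; the nitro member, -0.16 e, and the methyl member, -0.15 e, about the same; the methoxy member, 0.04 e. Does the charge on C3 at the transition state go along with the barrier?

Among the five members, in six of the eight pairs that differ in both, the lower barrier in electronic energy above the separated molecules at ωB97M-V/def2-TZVP//B3LYP-D3(BJ)/def2-SVP in the gas phase goes with the more negative charge on C3 at the transition state, in the other two with the more positive; in two further pairs the barrier differs though that charge does not.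

C8, the other alkene carbon, comes in with a charge of -0.18 e on C8 at the transition state of the nitro member, a charge of -0.20 e on C8 at the transition state of the trifluoromethyl member and a charge of -0.28 e on C8 at the transition state of the methoxy member.

How far have the forming bonds come at the saddle point? The two forming bonds have made 40% of their change in bond order on average, and the transition state of the methoxy member is central. For comparison, the two forming bonds have made 35% of their change in bond order on average at the transition state of the nitro member, and the transition state of the nitro member is early. The remaining three go like this: the transition state of the methyl member is early, the transition state of the formyl member is early, and the transition state of the trifluoromethyl member is early.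

How evenly do the two bonds change? In rising order of the synchronicity at the transition state: the nitro member, 0.86, and the formyl member, 0.90, and the methoxy member, 0.90, and the methyl member, 0.91, about the same; the trifluoromethyl member, 0.99. One member stands out on this count: O6-C8 and C5-C3 are about equally far along at the transition state of the trifluoromethyl member.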